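Same two molecules, two ways to close the ring. I start from `CC(C)[N:2]=[N+:1]=[N-:8]` and `C[C:5]#[CH:3]`. N2 carries the isopropyl group, N1 stands in the middle of the nitrogen chain, and N8 is the terminal nitrogen. C5 carries the methyl group and C3 carries the hydrogen. Each end of the nitrogen chain has to find a carbon. Two bonds form on each path, and a ring of five atoms closes. What differs is which carbon goes to which nitrogen.

I draw the substituted carbon at substituted nitrogen path: `CC(C)[N:2]=[N+:1]=[N-:8].C[C:5]#[CH:3]>>CC(C)[n:2]1[n:1][n:8][cH:3][c:5]1C`. Here N2-C5 forms and N8-C3 forms. In `Cc1cnnn1C(C)C` the methyl group and the isopropyl group stand on neighbouring ring atoms. The rival is the substituted carbon at terminal nitrogen path: `CC(C)[N:2]=[N+:1]=[N-:8].C[C:5]#[CH:3]>>CC(C)[n:2]1[n:1][n:8][c:5](C)[cH:3]1`. Here N2-C3 forms and N8-C5 forms. In `C[c:5]1[cH:3][n:2](C(C)C)[n:1][n:8]1` C3 stands between the carbon with the methyl group and the nitrogen with the isopropyl group.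

Before I go on, I fix one convention: charges are IAO charges and bond orders are Wiberg bond orders in the IAO basis, at B3LYP-D3(BJ)/def2-SVP. Three things are open. How far has each new bond come at each transition state? How high is each barrier? What sets the two transition states apart?

I take the substituted carbon at substituted nitrogen path up to its transition state. The reacting atoms form a ring of five atoms there. N2-C5 has covered 21% of the way to its product bond order at the transition state of the substituted carbon at substituted nitrogen path, and N8-C3 has covered 23% of the way to its product bond order.

Now I walk the other path the same way. N2-C3 has covered 23% of the way to its product bond order at the transition state of the substituted carbon at terminal nitrogen path, and N8-C5 has covered 21% of the way to its product bond order.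

Next I need energies. The setting, unless another is named: electronic energy, ωB97M-V/def2-TZVP//B3LYP-D3(BJ)/def2-SVP, the gas phase, with a barrier measured from the separated molecules. Each path has its barrier now: the barrier in electronic energy above the separated molecules at ωB97M-V/def2-TZVP//B3LYP-D3(BJ)/def2-SVP in the gas phase on the substituted carbon at terminal nitrogen path, 20.9 kcal/mol, and that on the substituted carbon at substituted nitrogen path, 20.6 kcal/mol, are about the same. I want the gap itself. The barrier in electronic energy above the separated molecules at ωB97M-V/def2-TZVP//B3LYP-D3(BJ)/def2-SVP in the gas phase of the substituted carbon at substituted nitrogen path and that of the substituted carbon at terminal nitrogen path lie 0.3 kcal/mol apart, which counts as about the same. Now the verdict between the two. The substituted carbon at substituted nitrogen path and the substituted carbon at terminal nitrogen path lie too close to name a winner.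

Where do the two paths end up? The reaction energy in electronic energy between the separate, relaxed molecules of the two sides at ωB97M-V/def2-TZVP//B3LYP-D3(BJ)/def2-SVP in the gas phase on the substituted carbon at terminal nitrogen path, -73.7 kcal/mol, and that on the substituted carbon at substituted nitrogen path, -73.9 kcal/mol, are about the same.

I go back to the transition states, one question at a time. Within each path, do the two new bonds differ in progress? At the transition state of the substituted carbon at substituted nitrogen path, N8-C3 and N2-C5 are about equally far along, and at the transition state of the substituted carbon at terminal nitrogen path, N2-C3 and N8-C5 are about equally far along. Where do the transition states stand along their paths? The transition state is early in both paths.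

Next the charges, atom by atom. N8 is the terminal nitrogen on both paths, with a different carbon as its partner. The charge on N8 at the transition state of the substituted carbon at terminal nitrogen path, -0.18 e, and that at the transition state of the substituted carbon at substituted nitrogen path, -0.17 e, are about the same. I turn to N2 and the two carbons, and read them at one transition state: -0.22 e on N2 at the transition state of the substituted carbon at substituted nitrogen path, 0.00 e on C5 and -0.24 e on C3. Then I read the same three atoms at the other: -0.20 e on N2 at the transition state of the substituted carbon at terminal nitrogen path, -0.22 e on C3 and -0.03 e on C5.

One question remains. What do the barriers look like with the method behind the geometries? The barrier in electronic energy above the separated molecules at B3LYP-D3(BJ)/def2-SVP in the gas phase on the substituted carbon at terminal nitrogen path, 15.2 kcal/mol, and that on the substituted carbon at substituted nitrogen path, 14.8 kcal/mol, are about the same.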